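In the step `CC/[N:4]=[C:9](\c1ccco1)[N:2](C)[C:7](C)=O>>CC[N:4](/[C:9](c1ccco1)=[N:2]/C)[C:7](C)=O`, what does making C7-N4 and breaking C7-N2 do to the structures, and what barrier does the calculation give? The step drawn here, read from left to right, is a 1,3-shift of an acyl group between the two nitrogens of an amidine. The reactant is an amidine whose central carbon, C9, carries a furan ring through a ring carbon. C9 is double-bonded to N4, and N4 carries an ethyl group. C9 is single-bonded to N2, and N2 carries a methyl group and an acetyl group. C7 is the carbonyl carbon of that acetyl group, bonded to a methyl group and to the carbonyl oxygen. C7 passes from N2 to N4. N2-C9 rises to a double bond and C9-N4 drops to a single bond. The product is again an amidine: N4 now carries the ethyl group and the acetyl group, and N2 is left with its methyl group and C9. Neither N2 nor N4 bears a hydrogen on either side of the arrow. The structures are the gas-phase ones throughout, and a solvent model is laid on them in single-point calculations; barriers are heights above the reactant at its lowest located minimum; barriers are told in electronic energy, at B3LYP-D3(BJ)/def2-SVP. For this step the calculation gives a barrier of 30.6 kcal/mol in the gas phase and of 28.0 kcal/mol in a conductor-like polarizable continuum model of acetonitrile, a shift of -2.6 kcal/mol with the change of medium. Among the steps counted for the class, 86 in all, eight of ten shifts lie from -3.8 kcal/mol to -0.8 kcal/mol, around a median of -2.1 kcal/mol; this step belongs to those counted and lies within that span. For a further step that belongs to this class, the barrier in the gas phase less 2.1 kcal/mol serves as the estimate of the one in the conductor-like model of acetonitrile, in most cases within 1.7 kcal/mol, the span's greatest distance from the median; no error of a continuum model is in that margin, only the spread of the shift; more than half of the median shift is margin here (1.7 kcal/mol of 2.1 kcal/mol): the direction carries to a further step, the size much less so. On the present step 30.6 kcal/mol less 2.1 kcal/mol comes out at 28.5 kcal/mol; the calculation in the conductor-like model of acetonitrile gives 28.0 kcal/mol; the gap, 0.5 kcal/mol, lies inside the margin; had nothing been taken off, 2.6 kcal/mol would lie between the two.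

How often such an estimate holds was counted on some computed cases of the class; for further cases it may hold less often.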